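`N[C@@H:2]1[O:5][C:1](=O)[CH2:3]1`

The ring of atoms in which the bonds change has four members at the saddle point, C1, C3, C2 and O5, and the reaction as drawn is `N[C@@H:2]1[O:5][C:1](=O)[CH2:3]1>>N[CH:2]=[O:5].O=[C:1]=[CH2:3]`. The steps of one class all share one pattern of changing bonds between the same elements; in this step a carbon-carbon bond breaks, a carbon-oxygen bond breaks, a carbon-carbon single bond becomes a double bond and a carbon-oxygen single bond becomes a double bond; the members are steps that start from one molecule, taken from two public data sets and computed anew. In the steps of one class the same bonds change and the same ones share an atom; the members have at most 9 non-hydrogen atoms. The reactant `N[C@H:2]1[CH2:3][C:1](=O)[O:5]1` is a lactone with a four-membered ring: the carbonyl carbon C1 is bonded to the ring oxygen O5 and to the methylene carbon C3, and C2 completes the ring between O5 and C3. C2 also bears the amino group and one hydrogen, and it is the one stereocentre of the molecule as drawn. C1 bears the exocyclic carbonyl oxygen, and C3 bears two hydrogens. Two bonds break, C2-C3 and C1-O5, and these two share no atom. C3-C1 rises to a double bond, and C2-O5 rises to a double bond. Both of these bonds join atoms already bonded in the ring. The products are two molecules: `N[CH:2]=[O:5]`, formamide, where C2 has its double bond to O5 and the stereocentre is gone, and `[CH2:3]=[C:1]=O`, ketene, where C1 now bears two double bonds, one to C3 and one to its carbonyl oxygen. Both barriers count from the minimum at the reactant end of the path, at B3LYP-D3(BJ)/def2-SVP, with geometries and harmonic frequencies of that level, as an ideal gas at 298.15 K and 1 atm; in this class one molecule passes through the saddle point. A free energy of activation holds more than the electronic barrier: the changes in zero-point energy and thermal enthalpy, and the entropy change times minus the temperature. -2.8 kcal/mol: that is the correction of this step, whose barrier is 38.5 kcal/mol in electronic energy and 35.7 kcal/mol in free energy. A lone molecule gives up neither its translation nor much of its rotation on the way up, so the entropy term stays small: -0.5 kcal/mol. Among 90 steps of this class the correction runs from -4.6 kcal/mol to -2.7 kcal/mol in four cases of five, with -3.5 kcal/mol as its median; the step told here lies inside that range. To estimate a further step of this class, take 3.5 kcal/mol off its electronic barrier and expect to be within 1.1 kcal/mol, as for at least four in five counted steps. What the median correction gives here, 35.0 kcal/mol, misses the computed 35.7 kcal/mol by 0.7 kcal/mol: inside the margin.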